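Student: In `O=C(O)CC(=O)O`, what happens along the path when one carboxyl group moves from carbon to oxygen, and how high is the climb?

Tutor: Start with what the drawing shows. In `O=[C:4](O)[CH2:7][C:8](O)=[O:9]` the methylene carbon C7 sits between two carboxyl carbons, C4 and C8. Each of these carries a hydroxyl group and a carbonyl oxygen, and the carbonyl oxygen on C8 is O9. In the product `O=[C:4](O)[O:9][C:8](O)=[CH2:7]` the carbon C4 keeps its own hydroxyl group and carbonyl oxygen but is now attached to O9. Read bond by bond: C4-O9 forms, C7-C4 breaks, C7-C8 rises to a double bond, and C8-O9 drops to a single bond. The reacting atoms C4, C7, C8 and O9 form a ring of four atoms at the transition state.

What would one expect from the structures alone? A forecaster who saw no number reasoned that a shift through a four-membered ring should be costly. It also reasoned that the product trades a carbonyl group for an enol-type arrangement, so the step should run against the energy. The forecaster concluded that this would push the transition state toward the product side. On the sequence, the forecaster pictured a lone pair on O9 attacking the carbonyl carbon C4 much as in an addition followed by expulsion, so it expected the new bond to oxygen to change before the old bond to carbon. The forecaster expected no hidden intermediate and no plateau on the way.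

Now walk along the path. Two conventions come first: what follows is electronic energy at B3LYP-D3(BJ)/def2-SVP in the gas phase wherever nothing else is named, with each barrier counted from the minimum at the reactant end of the path, and bond orders are Wiberg bond orders in the IAO basis.

Look at the migrating carbon C4 when it stands between its old partner C7 and its new partner O9: 51% into the stretch of the path in which the bonds change, the electronic energy at B3LYP-D3(BJ)/def2-SVP in the gas phase stands at 67.1 kcal/mol above the minimum at the reactant end of the path; C4-O9 is 1.71 Å long (bond order 0.46), C7-C4 is 1.99 Å long (0.52). A little further on, the transition state lies at 57% of the stretch of the path in which the bonds change. At that summit the calculation gives a barrier in electronic energy above the minimum at the reactant end of the path at B3LYP-D3(BJ)/def2-SVP in the gas phase that comes to 68.7 kcal/mol. A single-point energy on the same geometry yields a barrier in electronic energy above the minimum at the reactant end of the path at ωB97M-V/def2-TZVP//B3LYP-D3(BJ)/def2-SVP in the gas phase that comes to 69.0 kcal/mol. On the height, the blind forecast of 52.0 kcal/mol for the barrier in electronic energy above the minimum at the reactant end of the path at B3LYP-D3(BJ)/def2-SVP in the gas phase came out 16.7 kcal/mol too low.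

Where does the summit stand with respect to the bond changes? The blind forecast that the transition state would be late does not hold: judged by how far the bond changes have come, the transition state is central.

Next, set the two bonds at C4 side by side. At the saddle point, C7-C4 and C4-O9 are about equally far along at the transition state. Along the path, C7-C4 is half changed at 53% of the stretch of the path in which the bonds change, and C4-O9 is half changed at 54% of that stretch. As for the sequence, the blind forecast that C4-O9 would change before C7-C4 along the path stays open: the calculation does not settle it.

What remains is the far end of the stretch, where C4 is held by O9 and the methylene carbon C7 belongs to the new double bond: 100% into the stretch of the path in which the bonds change, the electronic energy at B3LYP-D3(BJ)/def2-SVP in the gas phase stands at 39.1 kcal/mol above the minimum at the reactant end of the path; C4-O9 is 1.40 Å long (bond order 0.92), C7-C4 is 2.47 Å long (0.02).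

Regarding the shape of the whole journey, the blind forecast that the path would run in one stage holds: the path runs in one stage.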